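Reading `C[CH:9]=[C:1]=O.ClC=[C:4]=[O:8]>>C[C@H:9]1[C:1](=O)[O:8]/[C:4]1=C\Cl` by its labels, C9-C4 forms, C1-O8 forms, C9-C1 drops to a single bond and C4-O8 drops to a single bond. As drawn, from left to right, this step is a [2+2] cycloaddition of two ketenes to a 4-alkylidene beta-lactone (the diketene type). On the left stand two ketenes. The first is methylketene, `C[CH:9]=[C:1]=O`: C9 carries a methyl group and one hydrogen, and C1 is the carbon that carries this ketene's oxygen. The second is chloroketene, `[O:8]=[C:4]=CCl`: C4 is bonded to O8 and to the carbon that carries chlorine and one hydrogen. Each new bond joins one ketene to the other. On the right stands `C[C@H:9]1[C:1](=O)[O:8]/[C:4]1=C\Cl`, with a four-membered ring of three carbons and one oxygen. C1 is the lactone's carbonyl carbon. C4 has an exocyclic double bond to the chlorine-bearing carbon, drawn with a set geometry. C9 is drawn as a stereocentre, with its methyl group and hydrogen. All energies are electronic energies in the gas phase; a reaction energy is the difference between the separate, relaxed molecules of the two sides; one set of geometries, optimised at B3LYP-D3(BJ)/def2-SVP, serves both levels. This step's reaction energy is -35.7 kcal/mol at B3LYP-D3(BJ)/def2-SVP and -29.9 kcal/mol at B3LYP-D3(BJ)/def2-TZVP; the shift is +5.8 kcal/mol. Among the 134 steps counted for this class, the shift has a median of +6.4 kcal/mol, eight of ten from +5.9 kcal/mol to +7.2 kcal/mol; this step, not one of those counted, lies under that span. With a further step of this class in hand, the estimate of the reaction energy at B3LYP-D3(BJ)/def2-TZVP is the value at B3LYP-D3(BJ)/def2-SVP plus 6.4 kcal/mol, with a margin of 0.8 kcal/mol, as far as that span reaches from the median; such a margin covers the move from one level to the other and says nothing of the error left at the second. Applied to this step, the rule turns -35.7 kcal/mol into -29.3 kcal/mol (plus 6.4 kcal/mol), against -29.9 kcal/mol at B3LYP-D3(BJ)/def2-TZVP, 0.6 kcal/mol away, inside the margin; since the margin is the span's longer side, a step beyond the end nearer the median can still lie inside it. This step's reaction energy is better taken from ωB97M-V/def2-TZVP, which on the same geometries gives -36.2 kcal/mol.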